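Which bonds does the step `CC[C@H:8]([CH:7]=[CH2:1])[N+:5](C)(C)[O-:6]>>CC/[CH:8]=[CH:7]/[CH2:1][O:6][N:5](C)C` make and break, and between which labelled atoms?

As drawn, from left to right, this step is a [2,3]-Meisenheimer rearrangement of an allylic amine oxide.

On the reactant side, C8 is a stereocentre carrying one hydrogen, an ethyl group, N5 and the vinyl group made of C7 and C1, with C1 as its methylene end. N5 bears two methyl groups and O6; N5 has the formal positive charge and O6 the formal negative charge. The product is a neutral hydroxylamine derivative, with O6 between N5 and the methylene carbon C1. The C1-O6 bond is new. The C8-N5 bond breaks. C1-C7 drops to a single bond. C7-C8 rises to a double bond, drawn trans, with the ethyl group on C8 and C1 on C7 on opposite sides of it. C8 is no longer a stereocentre.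

The geometries come from B3LYP-D3(BJ)/def2-SVP and stay the same at both levels; the comparison is of electronic energies in the gas phase; each reaction energy is taken between the reactant and the product, each at its lowest located minimum. This step's reaction energy is -16.5 kcal/mol at B3LYP-D3(BJ)/def2-SVP and -13.0 kcal/mol at ωB97M-V/def2-TZVP: the reaction energy shifts by +3.5 kcal/mol. In this class, with 91 steps counted, the same change of level shifts the reaction energy by +3.3 kcal/mol in the median, by +1.3 kcal/mol to +4.1 kcal/mol in eight of ten; not among those counted, this step lies inside that span. Given a further step of the class, add 3.3 kcal/mol to its reaction energy at B3LYP-D3(BJ)/def2-SVP to estimate the one at ωB97M-V/def2-TZVP, allowing 2.0 kcal/mol (how far that span reaches from its median); such a margin covers the move from one level to the other and says nothing of the error left at the second; a margin of more than half the median (2.0 kcal/mol on 3.3 kcal/mol) leaves the sign of the shift settled in eight cases of ten and its size open between +1.3 kcal/mol and +4.1 kcal/mol: what carries over is which way, not how far. On this step: -16.5 kcal/mol plus 3.3 kcal/mol gives -13.2 kcal/mol, against -13.0 kcal/mol at ωB97M-V/def2-TZVP, 0.2 kcal/mol away, inside the margin; the rule aside, 3.5 kcal/mol separates the value at B3LYP-D3(BJ)/def2-SVP from the value at ωB97M-V/def2-TZVP.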